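`C[C@@]1(N2CCCCC2)c2ccccc2CC[C:2]1=[O:4].[IrH+:3]<-1<-2<-3<-45(<-[cH]6[cH]1[cH]2[cH]4[cH-]63)<-[NH2:5]CC[N:6]5S(=O)(=O)c1ccc(cc1)C`

Start with the organic partner, a ketone held against an iridium complex. Its carbonyl C2-O4 lies in a six-membered ring fused to a benzene ring, and the carbon beside C2 carries a methyl group and a piperidine ring. Here is the step.

`C[C@@]1(N2CCCCC2)c2ccccc2CC[C:2]1=[O:4].[IrH+:3]<-1<-2<-3<-45(<-[cH]6[cH]1[cH]2[cH]4[cH-]63)<-[NH2:5]CC[N:6]5S(=O)(=O)c1ccc(cc1)C>>C[C@@]1(N2CCCCC2)c2ccccc2CC[C@@H:2]1[OH:4].[Ir+:3]<-1<-2<-3<-45([N:6](CC[NH:5]5)S(=O)(c5ccc(C)cc5)=O)<-[cH]5[cH]4[cH]3[cH]1[cH-]52`

Is the ketone held to the iridium complex along the way? The two drawn molecules lie together as a single complex at the start and at the end. Coordinates and energies were computed with OrbMol v2, which is a neural network potential. What sits on the metal? In the starting complex Ir3 bears cyclopentadienyl and a tosylated ethylenediamine, and Ir3 also holds H3, while N5 holds H5. The charges drawn on the metal and on its ring cancel, and the complex is neutral. What does the step do? The step is a transfer of two hydrogens, one from iridium and one from nitrogen, to a carbonyl group. In the drawing C2-H3 and O4-H5 form while Ir3-H3 and N5-H5 break.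

The forecaster saw the structures, the type of step, the method and a remark on the start, and no number. The forecaster judged the hydride only moderately nucleophilic, with a bare cyclopentadienyl ring donating less than a permethylated one and a strong iridium-hydrogen bond to break. It reasoned that the tosyl group drew density from N6 and made the metal more electrophilic, yet let N6 support the unsaturated product through its lone pair. It expected H5 on the neutral amine N5 to hydrogen-bond to O4 and polarise the carbonyl. It pictured a concerted, asynchronous, outer-sphere step, with H3 reaching C2 ahead of full proton transfer, and it kept both transfers fairly coupled in the gas phase, with nothing around the complex to stabilise separated charge. It judged that the piperidine and methyl groups crowded the approach to C2 and raised the barrier somewhat, with no help from the aryl ring, which it took as unconjugated with the carbonyl. It reasoned that amido donation and a retained hydrogen bond offset much of the cost of losing the carbonyl pi bond and the hydride, which left the step slightly uphill and the saddle point somewhat late.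

Now turn to the calculation. What happens at the top of the path? At the saddle point the hydride lies nearer to carbon than to the metal but still bridges both, and the proton is on the move. Ir3-H3 is 1.59 Å in the reactant form and 1.92 Å at the saddle; for Ir3-H3 in the transition structure the forecast was 1.74 Å, 0.18 Å too short. C2-H3 is 1.23 Å at the saddle and 1.10 Å in the product form; the guess of 1.52 Å for C2-H3 in the transition state lay 0.29 Å too long. The angle Ir3-H3-C2 is 151° in the transition structure. What about the proton? N5-H5 is 1.02 Å in the reactant form and 1.19 Å at the saddle point. At the transition state the angle N5-H5-O4 comes to 166°. In the product form O4-H5 stands at 0.98 Å, and the saddle-point length of O4-H5 is left out, as the method fixes it less well. And the carbonyl itself? O4-C2 runs from 1.21 Å through 1.33 Å at the saddle to 1.42 Å. How does the metal hold its nitrogens? Ir3-N5 reads 2.08 Å at the transition state, against 2.14 Å in the reactant form and 1.97 Å in the product form. Ir3-N6 is 2.09 Å in the reactant form, 2.07 Å at the saddle point and 1.99 Å in the product form.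

Look at the energies last. OrbMol v2 approximates ωB97M-V/def2-TZVPD; a small network taught at this level on similar steps corrected the electronic energies. On what scale do you read them? Barriers are counted from the first minimum, as gas-phase electronic energy. The path climbs to a saddle point 27.1 kcal/mol above the start. Just one starting arrangement and conformer of the partners was followed. On the barrier the forecaster gave 13.0 kcal/mol, which is 14.1 kcal/mol too low. Zero-point energy is left out of the electronic energies, and a hydrogen moves in this step. From the top, the product form faces a return barrier of 16.5 kcal/mol. Where does the end lie? The second minimum sits 10.6 kcal/mol above the first; the guess for end minus start, 4.0 kcal/mol, proved 6.6 kcal/mol too low.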